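What could the forecaster see, and what was hidden from it? It saw two drawn molecules, the product, and the list of bonds that change; it saw no energy and no geometry. Partner A is `C/[CH:3]=[C:7](\N)[CH2:4]C`, which bears C3, C4, C7 and H4, and partner B is `[N:2]#[N:5]`, which bears N2 and N5. The drawing itself says what must happen. C3-N2 forms, N5-H4 forms, and C4-H4 breaks. The reacting atoms close a ring of six at the transition state. The product `[H]/N=N\C(C)/C(N)=C\C` carries the hydrogen on nitrogen.

From there the forecaster reasoned forward. It thought that the amino group on C7 should push electron density toward C3, which should suit an attack on the other molecule. The forecaster judged the triple bond of dinitrogen to be strong and its empty orbitals to be unfavourable for such an attack. It reasoned that the new bonds would repay too little of what the triple bond costs, so the step should cost energy overall. The forecaster inferred that the transition state should therefore look like the product. The hydrogen was expected to have left carbon in good part and to sit close to nitrogen. The barrier was expected to stand above those of ordinary reactions of this type.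

What has to be known to test this? To begin with, where the atoms stand at the saddle point. The calculation gives lengths of 1.16 Å for N5-H4 and 1.82 Å for C3-N2 and 1.68 Å for C4-H4 at the transition state. For scale, the path has C4-H4 measuring 1.11 Å at the reactant end of the path, and its other end has N5-H4 measuring 1.06 Å at the product end of the path.

Lengths alone do not say how far a bond has changed, and that calls for a convention: by bond order is meant the Wiberg bond order in the IAO basis, by charge the IAO charge, at B3LYP-D3(BJ)/def2-SVP. On that measure the calculation finds that C4-H4 has covered 79% of the way to its product bond order at the transition state, and that N5-H4 has covered 77% of the way to its product bond order. For the bond between the two molecules, C3-N2 has covered 67% of the way to its product bond order. As an overall figure, on average the three forming and breaking bonds stand at 74% of their change in bond order. Is there a separate stage for the hydrogen? The calculation says that the path has a single stage, and it gives a synchronicity of 0.95 at the transition state.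

Which way does charge move between the molecules? In the calculation, partner B has taken up 0.26 e of charge at the transition state. On the orbitals, the gap from the HOMO of partner A to the LUMO of partner B at B3LYP-D3(BJ)/def2-SVP, 4.6 eV, is smaller than the gap from the HOMO of partner B to the LUMO of partner A at B3LYP-D3(BJ)/def2-SVP, 12.9 eV.

Now the height, and with it the convention for energies: energies are given in electronic energy at ωB97M-V/def2-TZVP//B3LYP-D3(BJ)/def2-SVP in the gas phase, unless something else is named, and a barrier is counted from the separated molecules. The calculation gives a barrier of 66.0 kcal/mol in electronic energy above the separated molecules at ωB97M-V/def2-TZVP//B3LYP-D3(BJ)/def2-SVP in the gas phase. How does the figure depend on the functional? Here on this one geometry the barrier in electronic energy above the separated molecules in the gas phase comes to 55.3 kcal/mol at B3LYP-D3(BJ)/def2-SVP, 66.3 kcal/mol at M06-2X/def2-TZVP and 66.0 kcal/mol at ωB97M-V/def2-TZVP. Where is the cost paid? According to the calculation, the electronic distortion energy of partner B at B3LYP-D3(BJ)/def2-SVP in the gas phase, 10.7 kcal/mol, is smaller than that of partner A, 78.2 kcal/mol. Set against this stands an electronic interaction energy of -33.5 kcal/mol between the two distorted partners at the transition state at B3LYP-D3(BJ)/def2-SVP in the gas phase.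

That leaves the reckoning, item by item. On the position of the transition state: the blind forecast that the transition state would be late holds: this is a late transition state. On the bond to nitrogen: the blind forecast of 1.25 Å for N5-H4 at the transition state came out 0.09 Å too long, which counts as a hit. On the bond to carbon: the forecast of 1.45 Å for C4-H4 came out 0.23 Å too short. On the barrier: the blind forecast of 56.0 kcal/mol for the barrier in electronic energy above the separated molecules at ωB97M-V/def2-TZVP//B3LYP-D3(BJ)/def2-SVP in the gas phase came out 10.0 kcal/mol too low.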